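`CC(=O)/[CH:9]=[N+:4](/C)[O-:5].C[C:8]([N+](=O)[O-])=[CH2:1]`

Which bonds have to be made and which broken among C9, N4, O5, C8 and C1? The reaction as drawn is `CC(=O)/[CH:9]=[N+:4](/C)[O-:5].C[C:8]([N+](=O)[O-])=[CH2:1]>>CC(=O)[C@H:9]1[N:4](C)[O:5][C@@:8](C)([N+](=O)[O-])[CH2:1]1`.

As drawn, from left to right, this step is a 1,3-dipolar cycloaddition of a nitrone to an alkene.

What is the nitrone on the left? It is a chain of three atoms, C9, N4 and O5. C9 carries one hydrogen and an acetyl group and is double-bonded to N4. N4 carries a methyl group and a formal positive charge, and O5, bonded to N4 alone, carries a formal negative charge.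

What is its partner? The alkene has a double bond C1-C8. C1 is a methylene end, and C8 carries a methyl group and a nitro group.

What is new on the product side? C9-C1 forms and O5-C8 forms. These two new bonds close a five-membered ring that runs C9, N4, O5, C8, C1 and back to C9.

What is gone? C9-N4 drops to a single bond, and C1-C8 drops to a single bond. The formal charges on N4 and O5 are gone as well.

What does the product carry at its new bonds? C9 and C8 are stereocentres, each with the configuration drawn in `CC(=O)[C@@H]1C[C@](C)([N+](=O)[O-])ON1C`.

The comparison is of electronic energies in the gas phase; the geometries come from B3LYP-D3(BJ)/def2-SVP and stay the same at both levels; reaction energies are differences between the separate, relaxed molecules of the two sides.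

The reaction energy of this step is -35.2 kcal/mol at M06-2X/def2-TZVP, -37.9 kcal/mol at ωB97M-V/def2-TZVP; that is a shift of -2.7 kcal/mol.

Within the class, over 482 counted steps, the same change of level shifts the reaction energy by -1.6 kcal/mol in the median, by -2.5 kcal/mol to -0.8 kcal/mol in eight of ten; this step is among those counted and lies under that span.

With a further step of this class in hand, the class's rule gives that step's reaction energy at ωB97M-V/def2-TZVP as the one at M06-2X/def2-TZVP less 1.6 kcal/mol, allowing 0.9 kcal/mol, as far as that span reaches from the median; the margin is on the shift between the two levels alone, not on how accurate either level is.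

Applied to this step, the rule turns -35.2 kcal/mol into -36.8 kcal/mol (less 1.6 kcal/mol); at ωB97M-V/def2-TZVP the calculation gives -37.9 kcal/mol, 1.1 kcal/mol away, outside the margin.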